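`CC[C:3](C)=[N+:6]=[N-:8].C[Se][CH:4]=[CH2:2]`

The bonds of this step change in a ring of five reacting atoms at the saddle point: C3, N6, N8, C2 and C4. As drawn, the reaction is `CC[C:3](C)=[N+:6]=[N-:8].C[Se][CH:4]=[CH2:2]>>CC[C@@:3]1(C)[N:6]=[N:8][CH2:2][C@@H:4]1[Se]C`.

As drawn, from left to right, this step is a 1,3-dipolar cycloaddition of a diazo compound to an alkene.

What is the diazo compound here? C3 is its diazo carbon. It bears a methyl group and an ethyl group, carries no hydrogen, and is double-bonded to N6. N6 has the formal positive charge and is double-bonded to the terminal atom N8, which has the formal negative charge. The three atoms C3, N6 and N8 make an unbranched chain with N8 at its end.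

What is the alkene? It is methyl vinyl selenide. Its double bond joins C4 and C2. C4 bears one hydrogen and a methylselenyl group, attached through selenium. C2 is the methylene end, with two hydrogens.

Which bonds join the two molecules? There are two new ones. C3-C4 forms between the diazo carbon and the carbon that bears selenium. N8-C2 forms between the terminal nitrogen and the methylene end.

What becomes of the bonds already present? C3-N6 drops to a single bond, and C4-C2 drops to a single bond. N6-N8 is drawn as a double bond on both sides of the reaction. No bond breaks as drawn, and the product holds every atom of both molecules.

What is new in the product? A five-membered ring has closed, and neither nitrogen has a formal charge. C3 bears its methyl and ethyl groups in the ring, C4 bears its hydrogen and the methylselenyl group, and C2 is a ring methylene bonded to N8.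

Counted from the separated molecules; in this class two molecules meet at the saddle point; all at B3LYP-D3(BJ)/def2-SVP in the gas phase, the geometries and harmonic frequencies too. The energy that vibrations keep at absolute zero, the zero-point energy, differs between starting point and saddle point: that difference is added. The barrier goes from 9.6 kcal/mol in electronic energy to 10.9 kcal/mol with zero-point energy: by +1.3 kcal/mol. Over 641 counted reactions of the class: a median of +1.6 kcal/mol, +1.2 kcal/mol to +2.0 kcal/mol for four in five. Among these reactions a correction of +1.6 kcal/mol brought the electronic barrier to the one with zero-point energy, within a margin of 0.4 kcal/mol, in at least four cases in five. For this reaction the sum is 11.2 kcal/mol, the computed barrier 10.9 kcal/mol: a gap of 0.3 kcal/mol, inside the margin.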